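The question is which bonds change in the step `CC(C)[C:1](C(C)C)=[C:9]=O.C[C:7]#[CH:6]>>CC(C)[C:1]1(C(C)C)[C:9](=O)[CH:6]=[C:7]1C`, how high its barrier is, and what is to be allowed for on a next step of its class.

Two isopropyl groups sit on C1 of the ketene `CC(C)[C:1](C(C)C)=[C:9]=O`, and C1 carries a double bond to C9. C9 in turn carries a double bond to oxygen, so two double bonds meet at C9, and C9 bears no other group. The partner `C[C:7]#[CH:6]` is propyne, a terminal alkyne: a methyl group sits on C7, a single hydrogen sits on C6, and a triple bond joins the two carbons.

The step drawn here, read from left to right, is a [2+2] cycloaddition of a ketene with an alkyne to a cyclobutenone.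

Reading the labels across the arrow, the two molecules are joined at two places. C1-C7 forms between the carbon with the two isopropyl groups and the carbon with the methyl group. C9-C6 forms between the carbon with the oxygen and the carbon with the hydrogen. In the same step C1-C9 drops to a single bond, and C6-C7, the triple bond of the alkyne, drops to a double bond. What is new in `C[C:7]1=[CH:6][C:9](=O)[C:1]1(C(C)C)C(C)C` is a four-membered carbon ring of C1, C9, C6 and C7, with a ketone at C9, two isopropyl groups on C1, and a ring double bond that carries the methyl group at C7 and the hydrogen at C6.

The geometries come from B3LYP-D3(BJ)/def2-SVP; the barriers, electronic energies in the gas phase, count from the separated molecules. Between B3LYP/def2-SVP and B3LYP-D3(BJ)/def2-SVP this step's barrier moves by -7.8 kcal/mol: from 29.2 kcal/mol to 21.4 kcal/mol. Over 70 steps of the class, computed alike, that change has a median of -6.3 kcal/mol; its middle eight tenths run from -8.0 kcal/mol to -4.7 kcal/mol: this step lies inside that span. For a next step of this class computed alike: add the class's median to the barrier at B3LYP/def2-SVP and allow for 1.7 kcal/mol: in eight of ten or more of these steps the sum lay that near the barrier at B3LYP-D3(BJ)/def2-SVP. This step's own sum, 22.9 kcal/mol, misses its barrier at B3LYP-D3(BJ)/def2-SVP by 1.5 kcal/mol: within the allowance; taken as it is, the barrier at B3LYP/def2-SVP misses that at B3LYP-D3(BJ)/def2-SVP by 7.8 kcal/mol; this step is one of the 70 steps counted.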